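`C/[C:7](N)=[C:4](/O)[N:12]=[CH2:2]>>C[C@:7]1(N)[CH2:2][N:12]=[C:4]1O` is the first reaction, and four of its atoms carry labels. C2 is a terminal methylene carbon, drawn with a double bond to the nitrogen N12. N12 bears no hydrogen and is joined to C4 by a single bond. C4 is one carbon of a carbon-carbon double bond and bears a hydroxyl group. Its partner in that double bond is C7, which bears a methyl group and an amino group. The reactant `C/[C:7](N)=[C:4](/O)[N:12]=[CH2:2]` is an open chain in which two double bonds are separated by one single bond, with a methylene end at C2 and a doubly substituted end at C7.

`[H]/[O+]=[CH:5]/[C-:9]=[NH+:11]\[CH-:10]C>>C[CH2:10][NH:11][C:9]#[C:5]O` is the second reaction, with five named atoms. C5 is a carbon drawn with a double bond to a protonated oxygen, which carries a formal positive charge. C5 also holds the hydrogen H5 and a single bond to C9. C9 bears no hydrogen, carries a formal negative charge and is drawn with a double bond to N11. N11 holds one hydrogen and a formal positive charge, and a single bond joins it to C10. C10 is a carbon with one hydrogen, a methyl group and a formal negative charge. The reactant `[H]/[O+]=[CH:5]/[C-:9]=[NH+:11]\[CH-:10]C` is an open chain too, neutral overall, with four formal charges along it.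

In the first reaction the two ends of the chain meet. C7-C2 forms, and it is the one new bond of the drawing. The three bonds that lie between the ends are redrawn: C2-N12 drops to a single bond, C4-N12 rises to a double bond, and C4-C7 drops to a single bond. The product `C[C@:7]1(N)[CH2:2][N:12]=[C:4]1O` contains a ring of four atoms, three carbons and one nitrogen. In it C7 has four single bonds, to the methyl group, the amino group, C2 and C4, and is a stereocentre. C2 keeps its two hydrogens, and the hydroxyl group remains on C4, now at a carbon-nitrogen double bond inside the ring. Every hydrogen stays on the atom that held it in the reactant.

In the second reaction the chain stays open and a hydrogen changes place. C5-H5 breaks and C10-H5 forms. H5 passes from one carbon to another, and C9 and N11 lie between these two carbons in the chain. The product `C[CH2:10][NH:11][C:9]#[C:5]O` bears no formal charge. C10 is the methylene carbon of an ethyl group on N11, and N11 is an amine nitrogen with one hydrogen. C9 and C5 are joined by a triple bond where a single bond was drawn, C9-N11 drops to a single bond, and the oxygen is a plain hydroxyl group on C5. C10 and N11 are joined by a single bond in both drawings.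

The two reactions are alike in several respects. Each starts from an open chain of carbon, nitrogen and oxygen with a methyl group and an oxygen-bound hydrogen, and each redraws the multiple bonds along that chain. They part in much else. One closes a ring and the other does not; one reactant is drawn with formal charges and the other without; one new bond joins two carbons and the other joins a carbon and a hydrogen; one product holds a double bond in a ring and the other a triple bond in a chain.

Read off the two lists of changing bonds, one or more of the bonds that form or break in the second reaction end at a hydrogen atom, in the first reaction none does; both start from one molecule and end as one. The level is ωB97M-V/def2-TZVP on geometries from B3LYP-D3(BJ)/def2-SVP in the gas phase throughout; each barrier is counted from the minimum at the reactant end of the path. Temperature 298.15 K; zero-point and thermal terms from a frequency calculation at B3LYP-D3(BJ)/def2-SVP. The barrier of the first reaction, kind by kind, in kcal/mol: 29.1 (electronic energy), 28.7 (with zero-point energy), 28.1 (enthalpy), 29.6 (free energy, harmonic, 1 atm), 29.5 (free energy, low modes after Grimme, 1 M). For the second reaction, in kcal/mol: 28.2 in electronic energy, 25.8 with zero-point energy, 25.2 as an enthalpy, 26.5 as a free energy (harmonic, 1 atm), 26.4 as a free energy (low modes after Grimme, 1 M). A move of the standard state from 1 atm to 1 M changes neither free-energy barrier: one species goes in and one saddle point comes out in each reaction. The low modes' treatment after Grimme moves the first reaction's barrier by -0.1 and the second's by -0.1 kcal/mol in the last step, apart from the standard state. The chain that joins its two ends has a family of like ring closures around it: among the 2,894 reactions from one molecule with no hydrogen among the atoms whose bonds form or break, whose changing bonds close a ring of four, the zero-point step has a median of -1.9 and its first and last tenth at -3.3 and -0.8 kcal/mol: the first reaction's, -0.4 kcal/mol, lies above the last. Hydrogen shifts between two carbons form the family of the charged chain: among the 830 reactions from one molecule, where a hydrogen goes from carbon to carbon, the zero-point step has a median of -3.7 and its first and last tenth at -5.2 and -2.7 kcal/mol: the second reaction's, -2.4 kcal/mol, lies above the last. In the computed pair, zero-point energy shifts the second reaction's barrier by -2.4 and the first reaction's by -0.4 kcal/mol; 2.0 kcal/mol lies between the two steps, and the lower one is the second reaction's. The bonds to hydrogen can be counted off the two reactant drawings, atom by atom. With that count in hand, above 2,500 cm-1 the first reaction has eight modes in the reactant and eight at the saddle point, the second seven and six; in both the first count equals the number of bonds to hydrogen atoms. C5-H5 is the bond to hydrogen that breaks in the second reaction, and the modes above 2,500 cm-1 move the first reaction's barrier by +0.1 and the second's by -4.3 kcal/mol: the second reaction's part is the lower by 4.4 kcal/mol; all other modes together move the first's by -0.5 and the second's by +1.9 kcal/mol. Across pairs of a hydrogen shift and a closure between heavy atoms, the zero-point step is the lower where a hydrogen is among the atoms whose bonds form or break, as in 79 of 100 pairs of this kind. In the second reaction the bond to hydrogen that is being broken has lost its stiff stretch at the saddle point: that motion has become the way over the barrier; half a quantum of a stretch near 3,000 cm-1, some 4 kcal/mol, is no longer there to be paid. For the ring closure and the hydrogen shift side by side, the two barriers, within 1.0 kcal/mol of each other in electronic energy, lie 3.1 kcal/mol apart in free energy (low modes after Grimme, 1 M), the first reaction's the higher.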